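What changes at the atoms between the two sides of this step?

Let us read the groups off the drawing, `[CH:3]#[N+:4][S-:8].C[C:5]#[CH:7]>>C[c:5]1[cH:3][n:4][s:8][cH:7]1`. As drawn, from left to right, this step is a 1,3-dipolar cycloaddition of a nitrile sulfide to an alkyne. C3 of the nitrile sulfide `[CH:3]#[N+:4][S-:8]` carries one hydrogen. N4, bonded to C3, has the formal positive charge, and S8, bonded to N4, has the formal negative charge. In propyne, `[CH:7]#[C:5]C`, C5 carries the methyl group and C7 carries one hydrogen. On the product side stands `C[c:5]1[cH:3][n:4][s:8][cH:7]1`, an isothiazole: a neutral five-membered ring in which N4 is bonded to S8. Two new bonds join the partners. C3-C5 ties the hydrogen-bearing carbon of the nitrile sulfide to the methyl-bearing carbon of the alkyne, and S8-C7 ties the sulfur to the hydrogen-bearing carbon of the alkyne. On the left side C3-N4 and C5-C7 are drawn as triple bonds; on the product side both are bonds of the ring.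

The geometries come from B3LYP-D3(BJ)/def2-SVP and stay the same at both levels; each reaction energy is taken between the separate, relaxed molecules of the two sides; all energies are electronic energies in the gas phase. From B3LYP/def2-SVP to B3LYP-D3(BJ)/def2-SVP this step's reaction energy goes from -77.3 kcal/mol to -82.6 kcal/mol: a shift of -5.3 kcal/mol. Among the 396 steps counted for this class, the median shift is -8.8 kcal/mol, with eight of ten between -10.6 kcal/mol and -7.0 kcal/mol; this step is among those counted and lies over that span. On a further step of the class, take 8.8 kcal/mol off the value at B3LYP/def2-SVP, and the result estimates that step's reaction energy at B3LYP-D3(BJ)/def2-SVP, allowing 1.8 kcal/mol, as far as that span reaches from the median; the margin is on the shift between the two levels alone, not on how accurate either level is. Applied to this step, the rule turns -77.3 kcal/mol into -86.1 kcal/mol (less 8.8 kcal/mol), against -82.6 kcal/mol at B3LYP-D3(BJ)/def2-SVP; the difference, 3.5 kcal/mol, is outside the margin.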